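When people quote "the barrier" for this step, which number do they mean?

Start with the bonds in the step as drawn, `c1ccc([C:11](/[CH:3]=[CH:1]\[CH:8]=[CH:4]/[CH:2]=[CH2:5])=[CH2:10])nc1>>c1ccc(/[C:11]2=[CH:3]/[CH:1]=[CH:8]\[CH:4]=[CH:2]/[CH2:5][CH2:10]2)nc1`. C5-C10 forms, and it joins the two methylene ends of the chain. C11-C10 drops to a single bond, and so do C1-C3, C4-C8 and C5-C2. C3-C11, C8-C1 and C2-C4 each rise to a double bond. The pyridine ring stays on C11 and takes no part in this bookkeeping. As drawn, from left to right, this step is an 8 pi electrocyclic ring closure of an octatetraene. The barrier is counted from the lowest conformer of the tetraene; the reactant end of the computed path is a coiled form of the chain that lies above that conformer, so a height counted from that end is smaller and is not the barrier of the reaction.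

One saddle point can carry several correct numbers. So let us put the open matters plainly. How high does the saddle point stand? Does that height move when the kind of energy changes? And from which structure does the count begin?

We need one convention to begin with: unless something else is named, barriers are counted from the reactant at its lowest located minimum and given in electronic energy, in the gas phase, at ωB97M-V/def2-TZVP//B3LYP-D3(BJ)/def2-SVP. On that footing the calculation gives a 13.0 kcal/mol barrier in electronic energy above the reactant at its lowest located minimum at ωB97M-V/def2-TZVP//B3LYP-D3(BJ)/def2-SVP in the gas phase.

Now walk through the kinds of energy, one at a time. The next rung of the ladder is a 13.6 kcal/mol barrier in electronic energy with zero-point energy above the reactant at its lowest located minimum at ωB97M-V/def2-TZVP//B3LYP-D3(BJ)/def2-SVP in the gas phase. Then comes a 12.7 kcal/mol barrier in enthalpy above the reactant at its lowest located minimum at ωB97M-V/def2-TZVP//B3LYP-D3(BJ)/def2-SVP in the gas phase.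

The next quantity is the one that enters the rate constant in transition state theory, the difference between the saddle point and the starting minimum at a given temperature and pressure. Its plain harmonic form appears here as a 15.5 kcal/mol barrier in free energy (harmonic, 1 atm) above the reactant at its lowest located minimum at ωB97M-V/def2-TZVP//B3LYP-D3(BJ)/def2-SVP in the gas phase. With the low modes treated apart, the figure is a 14.9 kcal/mol barrier in free energy (low modes after Grimme, 1 atm) above the reactant at its lowest located minimum at ωB97M-V/def2-TZVP//B3LYP-D3(BJ)/def2-SVP in the gas phase.

The standard state is the remaining choice on this ladder. The harmonic treatment then yields a 15.5 kcal/mol barrier in free energy (harmonic, 1 M) above the reactant at its lowest located minimum at ωB97M-V/def2-TZVP//B3LYP-D3(BJ)/def2-SVP in the gas phase. The treatment of the low modes yields a 14.9 kcal/mol barrier in free energy (low modes after Grimme, 1 M) above the reactant at its lowest located minimum at ωB97M-V/def2-TZVP//B3LYP-D3(BJ)/def2-SVP in the gas phase.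

That leaves the starting point of the count. Go back to electronic energy and place the zero at the coiled form that begins the computed path. The same saddle point then stands at a 4.4 kcal/mol barrier in electronic energy above the minimum at the reactant end of the path at ωB97M-V/def2-TZVP//B3LYP-D3(BJ)/def2-SVP in the gas phase.

Where does the step lead? The step has a reaction energy that comes to -24.7 kcal/mol in electronic energy between the minima at the two ends of the path at B3LYP-D3(BJ)/def2-SVP in the gas phase. It also has a reaction energy that comes to -26.5 kcal/mol in electronic energy between the minima at the two ends of the path at ωB97M-V/def2-TZVP//B3LYP-D3(BJ)/def2-SVP in the gas phase.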